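Student: How do I read this step from the drawing alone?

Tutor: How much does it cost to join these two molecules through two new bonds? Start with the drawing: `COC/[CH:4]=[N+:2]1\CCC(=O)[N-:7]1.N#CC[N:9]=[CH2:5]>>COC[C@H:4]1[N:2]2CCC(=O)[N:7]2[CH2:5][N:9]1CC#N`. The step drawn here, read from left to right, is a 1,3-dipolar cycloaddition of an azomethine imine to an imine. Partner A is `COC/[CH:4]=[N+:2]1\CCC(=O)[N-:7]1`, which bears N2, C4 and N7, and partner B is `[CH2:5]=[N:9]CC#N`, which bears C5 and N9.

Read partner A atom by atom. It is built on a five-membered ring. C4 is double-bonded to N2, which carries a formal positive charge. N2 is bonded to N7, which carries a formal negative charge, and N7 is bonded to a carbonyl carbon. C4 also bears a methoxymethyl group. In partner B, C5 is a methylene end, double-bonded to N9, and N9 bears the cyanomethyl group.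

Now compare the two sides of the arrow. C4 has to meet N9, and N7 has to meet C5. Two bonds form: C4-N9 and N7-C5. C4-N2 drops to a single bond, and N9-C5 drops to a single bond. That leaves some open questions. Does all of this happen in one stage? Where between the two ends of the path does the saddle point lie? Where do the electrons go? What does it cost to bend each partner into shape?

Take the path itself. The path runs in one stage. The saddle point has the exo shape, with C4-N9 at 2.07 Å and N7-C5 at 1.99 Å at the transition state. The new bonds end up with a C4-N9 distance of 1.48 Å at the product end of the path and an N7-C5 distance of 1.44 Å.

Distances are one measure, and bond orders are another. By bond order is meant the Wiberg bond order in the IAO basis, by charge the IAO charge, at B3LYP-D3(BJ)/def2-SVP. The saddle point carries a bond order of 0.40 for C4-N9 at the transition state and a bond order of 0.46 for N7-C5. The two drawn double bonds stand at a bond order of 1.37 for C4-N2 and a bond order of 1.45 for N9-C5. As for progress, C4-N9 has made 42% of its change in bond order, and N7-C5 has made 47% of its change in bond order. The step has a synchronicity of 0.94 at the transition state, and the transition state is central.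

Next, the electrons. For the frontier orbitals, the gap from the HOMO of partner B to the LUMO of partner A at B3LYP-D3(BJ)/def2-SVP, 6.0 eV, is larger than the gap from the HOMO of partner A to the LUMO of partner B at B3LYP-D3(BJ)/def2-SVP, 4.9 eV. Among the atoms that meet, N7 carries a charge of -0.36 e on N7 at the reactant end of the path and a charge of -0.28 e on N7 at the transition state. Its partner side shows N9 with a charge of -0.26 e on N9 at the reactant end of the path and a charge of -0.34 e on N9 at the transition state.

Now for the cost, which needs energies. Energies are given in enthalpy at ωB97X-D/def2-SVP//B3LYP-D3(BJ)/def2-SVP in the gas phase and a barrier is counted from the separated molecules, unless something else is named. For the bending of the two molecules, the electronic distortion energy of partner A at B3LYP-D3(BJ)/def2-SVP in the gas phase, 17.6 kcal/mol, is larger than that of partner B, 10.4 kcal/mol. Once bent, the partners meet with an electronic interaction energy of -26.9 kcal/mol between the two distorted partners at the transition state at B3LYP-D3(BJ)/def2-SVP in the gas phase.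

So how high is the climb? On the geometries optimised at B3LYP-D3(BJ)/def2-SVP, the saddle point's and those of the minima on both sides, the barrier in enthalpy above the separated molecules in the gas phase comes to 2.4 kcal/mol at B3LYP-D3(BJ)/def2-SVP, 7.6 kcal/mol at B3LYP-D3(BJ)/def2-TZVP, 4.8 kcal/mol at ωB97M-V/def2-TZVP, 5.0 kcal/mol at ωB97X-D/6-311+G(d,p) and 2.3 kcal/mol at ωB97X-D/def2-SVP. The step ends with a -43.5 kcal/mol reaction energy in enthalpy between the separate, relaxed molecules of the two sides at ωB97X-D/def2-SVP//B3LYP-D3(BJ)/def2-SVP in the gas phase.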